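Read off which groups sit on or next to the reacting atoms in this reaction: `FC(F)(F)[C:6]([CH:2]=[CH2:7])=[CH2:3].O=C1OC(=O)[CH:8]=[CH:4]1>>O=C1OC(=O)[C@@H:8]2[CH2:3][C:6](C(F)(F)F)=[CH:2][CH2:7][C@H:4]12`. The step drawn here, read from left to right, is a Diels-Alder reaction.

What do you have on the left? One molecule is a four-carbon diene, `[CH2:7]=[CH:2][C:6](=[CH2:3])C(F)(F)F`: C3 and C7 are its two methylene ends, C6 and C2 its inner carbons. The trifluoromethyl group sits on C6, right next to the end C3, and C2 carries a hydrogen, right next to the end C7. The two ends of the diene therefore have different neighbours. Its double bonds are C6-C3 and C7-C2, joined by the single bond C2-C6. The other molecule is a five-membered cyclic anhydride, `O=C1[CH:4]=[CH:8]C(=O)O1`. Its carbon-carbon double bond is C4-C8; each of these two carbons bears one hydrogen and one carbonyl group of the ring, and the two carbonyl carbons are linked through the ring oxygen.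

Which bonds change? C7-C4 forms and C3-C8 forms, each a new carbon-carbon bond from a methylene end of the diene to a carbon of the anhydride. C6-C3 and C7-C2 each drop to a single bond, C4-C8 drops to a single bond, and C2-C6 rises to a double bond. The transition state is exo, and its reacting atoms form a ring of six atoms.

And what is new in the product? A six-membered carbon ring, fused to the anhydride ring at C4 and C8. It holds one double bond, C2-C6, with the trifluoromethyl group on C6 and a hydrogen on C2. C3 and C7 are now ring methylene groups, and C4 and C8 are two stereocentres, each with its hydrogen.

Counted from the separated molecules: electronic energies, gas phase, geometries from B3LYP-D3(BJ)/def2-SVP throughout. The barrier of this step: 14.0 kcal/mol at M06-2X/def2-TZVP; 14.4 kcal/mol at ωB97M-V/def2-TZVP; the move, +0.4 kcal/mol. The 3,831 steps of its class computed alike show +0.7 kcal/mol in the median for that change, eight of ten between -0.2 kcal/mol and +1.2 kcal/mol: this step lies inside that span. What to allow for on a next step of this class computed alike: 0.9 kcal/mol around the barrier at M06-2X/def2-TZVP with the class's median added, as in eight of ten or more of these steps. Tried on this step: 14.7 kcal/mol expected, 14.4 kcal/mol found at ωB97M-V/def2-TZVP: off by 0.3 kcal/mol, inside the allowance.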